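What did the forecaster have to work with? It had the drawn structures, the list of bonds that change, and the method. It had no length, no bond order and no energy from the calculation.

What do the structures show? The reactant is `C[CH:1](C(N)=O)[CH3:7]`. C1 carries the hydrogen H1, the methyl carbon C7, a second methyl group and the amide carbon. On the product side stand `C[C+:1]=C(N)[O-]` and methane, `[CH4:7]`. Between the two pictures C7-H1 forms, C1-H1 breaks and C7-C1 breaks. Both bonds that break sit on C1, so C1 keeps only its bonds to the remaining methyl carbon and to the amide carbon. The three reacting atoms, C1, H1 and C7, make a ring of three atoms at the transition state.

How did the forecaster reason about the look of the transition state? The forecaster reasoned that C1 becomes a carbene-like centre which the neighbouring amide group could help only in part. It reasoned that this help could never repay the loss of two strong sigma bonds at one carbon, so the product should lie high above the reactant. From that the forecaster concluded that the transition state should look like the product.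

What did that mean for the two bonds to H1? The forecaster pictured H1 bridging C1 and C7. It expected C1-H1 to be stretched a good deal beyond a normal bond. It expected C7-H1 to be on hand but still somewhat longer than a bond in methane.

And the barrier? The forecaster argued that a methyl carbon would be a poor taker of hydrogen, since a carbon fragment should have no driving force of its own for that. It reasoned that an extrusion of methane with no special electronic help should cost about as much as a carbon-hydrogen bond itself.

The saddle point and the energies at ωB97X-D3/def2-TZVP are those of the data set of Grambow, Pattanaik and Green: electronic energies in the gas phase, each side as the set optimised it, the molecules of a side together as one complex. The set checked that the motion of the imaginary mode fits the bonds that change and reports no path followed down from the saddle point. Bond orders (Wiberg, IAO basis) and IAO charges are ours, at B3LYP-D3(BJ)/def2-SVP on the set's geometries, as is any energy named at that level.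

How long is the breaking bond to hydrogen? The optimised structures have a C1-H1 distance of 1.10 Å in the reactant and a C1-H1 distance of 1.42 Å at the transition state. For this bond, the forecast of 1.45 Å for C1-H1 was 0.03 Å too long, which counts as a hit.

How long is the new bond to hydrogen? The saddle point shows a C7-H1 distance of 1.18 Å, to be set beside a C7-H1 distance of 1.09 Å in the products' complex. The blind forecast of 1.35 Å for C7-H1 at the transition state was 0.17 Å too long.

What of the carbon-carbon bond? The computed geometries give a C7-C1 distance of 1.53 Å in the reactant and a C7-C1 distance of 2.33 Å at the transition state.

How far have the three bonds come in bond order? One by one: C7-H1 has made 65% of its change in bond order, C1-H1 has made 66% of its change in bond order, and C7-C1 has made 69% of its change in bond order. On average the three forming and breaking bonds stand at 66% of their change in bond order. On the position of the saddle point between the two sides, the blind forecast that the transition state would be late holds: the transition state is late.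

How do the energies come out? The calculation finds an 88.6 kcal/mol reaction energy. For the way back there is a reverse barrier of 7.3 kcal/mol above the products' complex. The forward climb comes out as a 95.9 kcal/mol barrier above the reactant. As to that height, the blind forecast of 85.0 kcal/mol for the barrier was 10.9 kcal/mol too low.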